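`O=[CH:5][NH:8][CH2:1][C:2]#[CH:4]`

Six atoms carry every change in this step, and at the saddle point they close into a ring of six: C1, C2, C4, H5, C5 and N8. The starting molecule is `O=[CH:5][NH:8][CH2:1][C:2]#[CH:4]`. In it N8 links the formyl carbon C5 to the methylene carbon C1, and C1 is bonded to the alkyne carbon C2, whose partner C4 is the terminal carbon. What has to happen for `[CH2:4]=[C:2]=[CH2:1]` and `[NH:8]=[C:5]=O` to come out? H5 sits on C5 and ends on C4, so C5-H5 breaks and C4-H5 forms. The two fragments part where N8-C1 breaks. Within the hydrocarbon fragment C1-C2 rises to a double bond and C2-C4 drops from a triple to a double bond. Within the other fragment C5-N8 rises to a double bond.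

The structures say which bonds change; they do not say what the passage costs. How high is the barrier, and how does that number depend on the level chosen to evaluate it? A convention has to be fixed before any energy is quoted: barriers are counted from the minimum at the reactant end of the path; unless something else is named they are given in electronic energy, in the gas phase, at B3LYP-D3(BJ)/def2-SVP. The saddle point and the minima on both sides were optimised at that level, and the other two levels are single points on those structures.

What does leaving the geometry's own level do to the barrier? According to the calculation, going from B3LYP-D3(BJ)/def2-SVP to M06-2X/def2-TZVP//B3LYP-D3(BJ)/def2-SVP, in electronic energy in the gas phase, raises the barrier, counted from the minimum at the reactant end of the path, by 9.1 kcal/mol. For the remaining level, going from B3LYP-D3(BJ)/def2-SVP to ωB97M-V/def2-TZVP//B3LYP-D3(BJ)/def2-SVP, in electronic energy in the gas phase, raises the barrier, counted from the minimum at the reactant end of the path, by 8.8 kcal/mol.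

With the shifts known, which barriers stand behind them? Taken in the same order of levels, with the saddle point and the minima on both sides kept as optimised at B3LYP-D3(BJ)/def2-SVP, the barrier in electronic energy above the minimum at the reactant end of the path in the gas phase comes to 56.1 kcal/mol at B3LYP-D3(BJ)/def2-SVP, 65.2 kcal/mol at M06-2X/def2-TZVP and 64.9 kcal/mol at ωB97M-V/def2-TZVP.

One question is still open: where do the separated fragments lie relative to the starting amide? At the geometry's own level the step has a -1.7 kcal/mol reaction energy in electronic energy between the minima at the two ends of the path at B3LYP-D3(BJ)/def2-SVP in the gas phase. The next level yields a -0.5 kcal/mol reaction energy in electronic energy between the minima at the two ends of the path at M06-2X/def2-TZVP//B3LYP-D3(BJ)/def2-SVP in the gas phase. The last one returns a -1.4 kcal/mol reaction energy in electronic energy between the minima at the two ends of the path at ωB97M-V/def2-TZVP//B3LYP-D3(BJ)/def2-SVP in the gas phase.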